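A: Here is the step as drawn: `C1(=O)C=C([C@@H:5]([CH2:4][C@@]2([C@@H]3CCC[C@](C3=CC[C@H]2C)(CCCC(C)=C)C)C)[O:8][C:6](C)=[O:1])[C@@H](O1)O>>CC(CCC[C@@]1(C)C2=CC[C@@H](C)[C@]([C@@H]2CCC1)(C)/[CH:4]=[CH:5]/C1=CC(=O)O[C@H]1O)=C.[OH:1][C:6](=[O:8])C`. The forecaster pictured the carbonyl oxygen O1 reaching back through a cyclic arrangement to H4 on C4.

B: What kind of step does the drawing show?

A: The drawing shows a loss of acetic acid from an acetate.

B: And which bonds change between the two sides?

A: O1-H4 forms, while C5-O8 and C4-H4 break. C4-C5 turns into a double bond in the alkene product. In the acetic acid, O8-C6 rises to a double bond and C6-O1 becomes a single bond.

B: What did the forecaster make of C5?

A: It reasoned that C5 was secondary and allylic, on the ring alkene of the unsaturated lactone. It expected the developing double bond to conjugate in the transition state. That should lower the barrier relative to a simple secondary acetate.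

B: Does the lactone help with that?

A: The forecaster judged that the attached lactone carbon was electron-poor and would offer weak support for positive charge at C5. It concluded that the allylic benefit would be muted.

B: What about the carbon that gives up its hydrogen?

A: The forecaster thought that the quaternary ring carbon beside C4 would hinder the approach of O1 somewhat. It argued that flattening at C5 and departure of the acetate would partly compensate. It reasoned that H4 would be unactivated because C4 had no acidifying group.

B: Those effects pull against one another. Did they give one figure?

A: The forecaster concluded that they would net out in one forecast value for the barrier.

B: And how should the transition state look?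

A: The forecaster pictured partial cationic character on C5 and negative charge on the leaving acetate. It expected an ion-pair-like structure with C5-O8 heavily stretched. H4 should sit near the centre of its transfer between C4 and O1.

B: What stands behind the numbers we have?

A: Behind both energies and geometries stands OrbMol v2, which is a neural network potential. The potential mimics ωB97M-V/def2-TZVPD. Every electronic energy carries a correction from a small network taught on similar steps at the potential's target DFT level. Numbers mean gas-phase free energy (low modes treated after Grimme, at 298 K and 1 atm), counted from the minimum at the start of the path.

B: How high is the climb?

A: The calculation arrives at an activation barrier of 38.8 kcal/mol. The blind forecast of 41.0 kcal/mol for the barrier came out 2.2 kcal/mol too high. A single initial conformer lies behind the barrier.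

B: And the balance between the two sides?

A: The step comes with a reaction energy of -1.0 kcal/mol between the two end minima, where the products lie together as one complex.

B: Take the moving hydrogen next. Where does it stand?

A: The reactant has C4-H4 at 1.09 Å in the path's first minimum. The optimised saddle point has C4-H4 measuring 1.27 Å in the transition state and O1-H4 at 1.39 Å in the transition state. The forecast of 1.25 Å for O1-H4 came out 0.14 Å too short.

B: And once the acid has formed?

A: The acetic acid shows an O1-H4 distance of 0.97 Å at the product end.

B: What do the bond orders add?

A: Here the Wiberg bond orders were computed with GFN2-xTB. Around H4 the transition state shows C4-H4 with a bond order of 0.47 in the transition state and O1-H4 with a bond order of 0.30. Within the acetate unit the same structure has C6-O1 with a bond order of 1.43 and O8-C6 with a bond order of 1.47. The new alkene appears as C4-C5 with a bond order of 1.37.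

B: That leaves the bond to the departing oxygen.

A: Its bond order comes out as C5-O8 with a bond order of 0.25.

B: And its length?

A: The reactant has C5-O8 of length 1.45 Å at the start of the path, and the transition state has C5-O8 of length 2.08 Å at the saddle point. The forecast of 2.22 Å for C5-O8 ended up 0.14 Å too long. The correction enters the electronic energy only, and the thermal terms are the potential's own.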